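The hydrogen member: `[CH:2]#[N+:6][O-:1].COC[C:8](C(=O)OC)=[CH2:9]>>COC[C@:8]1(C(=O)OC)[CH:2]=[N:6][O:1][CH2:9]1`. The trifluoromethyl member: `FC(F)(F)[C:2]#[N+:6][O-:1].COC[C:8](C(=O)OC)=[CH2:9]>>COC[C@@:8]1(C(=O)OC)[C:2](C(F)(F)F)=[N:6][O:1][CH2:9]1`. Taken from left to right as drawn, the one reaction is a 1,3-dipolar cycloaddition of a nitrile oxide to an alkene and so is the other.

Both members start from the same alkene, `[CH2:9]=[C:8](COC)C(=O)OC`, with a double bond C8-C9, a bare methylene end at C9, and a methoxymethyl arm and a methyl ester on C8. On the left-hand side of each reaction, this alkene stands beside a separate nitrile oxide. That molecule is a chain of C2, N6 and O1, with C2 triply bonded to N6, a formal plus charge on N6 and a formal minus charge on O1. The right-hand side of each reaction is a single molecule holding a ring of five atoms: C2, N6, O1, C9 and C8. Two bonds are new there, C2-C8 and O1-C9, and they close the ring. C2-N6 is a double bond on the right-hand side, C8-C9 drops to a single bond, and the formal charges on N6 and O1 are gone. No link between two atoms is lost outright. C8 ends up with four carbon neighbours.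

The one group that is changed sits on C2. In the hydrogen member C2 bears a hydrogen atom, and in the trifluoromethyl member it bears a trifluoromethyl group, on both sides of the reaction. C2 is itself an atom whose bonds change: it carries the new bond C2-C8, and it is one end of C2-N6. In the ring on the right-hand side, the group stands directly on that atom, between the ring neighbours C8 and N6.

For both members the reaction energy is taken between the separate, relaxed molecules of the two sides, right-hand side less left-hand side; only the medium changes; the reaction energies stay electronic and at B3LYP-D3(BJ)/def2-SVP; reactants and products keep their gas-phase structures, and the solvent model is applied to these in a single-point calculation; which member has the lower, that is the more negative, reaction energy is said only for differences above 1.0 kcal/mol. In the gas phase the reaction energy of the hydrogen member is -40.1 kcal/mol and that of the trifluoromethyl member -47.1 kcal/mol; the two differ by 7.0 kcal/mol, with the trifluoromethyl member the lower. In a conductor-like polarizable continuum model of toluene, -40.0 kcal/mol is computed as the reaction energy of the hydrogen member, -47.6 kcal/mol as that of the trifluoromethyl member; the trifluoromethyl member's reaction energy is the lower of the two, by 7.6 kcal/mol. Run the trifluoromethyl member's reaction forwards and the hydrogen member's backwards, on paper: the energy of that exchange is the trifluoromethyl member's reaction energy less the hydrogen member's. The hydrogen member's reaction energy shifts by +0.1 kcal/mol between the gas phase and the conductor-like model of toluene; the trifluoromethyl member's shifts by -0.5 kcal/mol; the difference reads -7.0 kcal/mol in the gas phase and -7.6 kcal/mol in the conductor-like model of toluene and so changes by 0.6 kcal/mol. In this class, where 865 pairs of 961 reactions are counted, the median sizes are 0.4 kcal/mol for the shift of a reaction energy and 0.3 kcal/mol for the change of a difference; in eight pairs out of ten the change stays at 0.7 kcal/mol or less; for the 624 pairs that can be ranked in the gas phase, the ranking in the conductor-like model of toluene is the same in 589, reversed in none and too close to call in 35; this pair was itself counted. For a pair of the class that was not counted, the difference in the conductor-like model of toluene can be put equal to the one in the gas phase, a rule that is off by 0.7 kcal/mol or less eight times out of ten; of the 624 ranked pairs the ranking survives in 589; for a single reaction energy the median shift is 0.4 kcal/mol, above the difference's 0.3 kcal/mol yet under two times that; whether the continuum model is right in itself, these counts do not say. Held against that rule, this pair's difference changes by 0.6 kcal/mol, within the rule's 0.7 kcal/mol; and the trifluoromethyl member keeps the lower reaction energy from the gas phase to the conductor-like model of toluene.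

How often such an estimate holds was counted on some computed cases of the class; for further cases it may hold less often.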